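Let us start with what stands on the board. In `CC[C:7]1=[CH:5][CH:1]=[CH:9]C1` an ethyl group sits on C7, a ring methylene links C7 and C9, and C9, C1 and C5 carry one hydrogen each. In `NC(=O)[CH:8]=[CH2:3]` the carbamoyl group sits on C8, and C3 is a methylene end. The product side is `CC[C@:7]12C[C@H:9]([CH:1]=[CH:5]1)[C@H:8](C(N)=O)[CH2:3]2`. Reading across, we see that C7 is now joined to C3 and C9 to C8, so the carbon bearing the ethyl group has bonded to the methylene end, and the carbon bearing the carbamoyl group has bonded to C9. C7-C3 forms and C9-C8 forms. C5-C1 rises to a double bond. C7-C5 drops to a single bond, C1-C9 drops to a single bond, and C3-C8 drops to a single bond.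

As drawn, from left to right, this step is a Diels-Alder reaction.

In the calculation, the reacting atoms form a ring of six atoms at the saddle point, and its shape is endo, with the carbonyl of the carbamoyl group s-cis to the reacting C3-C8 double bond. How high does that saddle point stand above the two molecules? What separates the two sides of the reaction? And how far do those numbers differ from level to level?

The setting, unless another is named: electronic energy, B3LYP-D3(BJ)/def2-SVP, the gas phase, with a barrier measured from the separated molecules. That level is also the one at which the saddle point and the minima on both sides were optimised, and each other level here is a single point on those geometries.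

We begin at home, with a barrier of 8.1 kcal/mol above the separated molecules, in electronic energy at B3LYP-D3(BJ)/def2-SVP in the gas phase. Alongside it we write a reaction energy that comes to -27.2 kcal/mol between the separate, relaxed molecules of the two sides, in electronic energy at B3LYP-D3(BJ)/def2-SVP in the gas phase.

Now we keep those structures and turn to the next name on the board. Here the calculation has a barrier of 18.7 kcal/mol above the separated molecules, in electronic energy at B3LYP/def2-SVP//B3LYP-D3(BJ)/def2-SVP in the gas phase. With B3LYP-D3(BJ)/def2-SVP as the reference, B3LYP/def2-SVP//B3LYP-D3(BJ)/def2-SVP gives a barrier, counted from the separated molecules, that is 10.6 kcal/mol higher, in electronic energy in the gas phase. For the two sides we note a reaction energy that comes to -17.4 kcal/mol between the separate, relaxed molecules of the two sides, in electronic energy at B3LYP/def2-SVP//B3LYP-D3(BJ)/def2-SVP in the gas phase.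

One name remains, with its own functional and its own basis set. For the saddle point we write down a barrier of 13.7 kcal/mol above the separated molecules, in electronic energy at ωB97X-D/6-311+G(d,p)//B3LYP-D3(BJ)/def2-SVP in the gas phase. With B3LYP-D3(BJ)/def2-SVP as the reference, ωB97X-D/6-311+G(d,p)//B3LYP-D3(BJ)/def2-SVP gives a barrier, counted from the separated molecules, that is 5.6 kcal/mol higher, in electronic energy in the gas phase. Beside it goes a reaction energy that comes to -30.0 kcal/mol between the separate, relaxed molecules of the two sides, in electronic energy at ωB97X-D/6-311+G(d,p)//B3LYP-D3(BJ)/def2-SVP in the gas phase.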